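Which groups sit on the reacting atoms of `CCC[C@H]1C[C@@H:9]2[N:2]=[N:7][C@@:1]1(C)[N:3]=[N:4]2>>CCC[C@H]1C[CH:9]=[N:2][N:7]=[C:1]1C.[N:4]#[N:3]`? C1 carries a methyl group and C9 a single hydrogen, and these two carbons are the bridgeheads of the reactant. Next to C1 stands the ring carbon that bears the propyl group, and next to C9 stands a methylene carbon. These two neighbours are bonded to each other.

How is the reactant built? Three bridges join C1 to C9: the carbon pair just named and two bridges of two nitrogens each. N7 and N2 make one of them, with N7 on C1 and N2 on C9. N3 and N4 make the other, with N3 on C1 and N4 on C9. Each nitrogen bridge holds a double bond as drawn. The bicycle has eight ring atoms, and any two of its bridges close a six-membered ring.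

What leaves? The pair N3 and N4 leaves as dinitrogen, `[N:4]#[N:3]`, and the ring that remains is `CCC[C@H]1C[CH:9]=[N:2][N:7]=[C:1]1C`. C1-N3 breaks and N4-C9 breaks, and these are the two bonds that break in this step. Every other change is one of bond order between atoms already bonded.

Where do the double bonds go? N3-N4 rises to a triple bond. In the remaining ring, C1-N7 rises to a double bond, C9-N2 rises to a double bond and N2-N7 drops to a single bond. The product ring has six atoms: C1, N7, N2, C9, the methylene carbon and the propyl-bearing carbon. C1 keeps its methyl group and C9 its hydrogen. C1 and C9 are stereocentres as drawn in the reactant and neither is one in the product, while the propyl-bearing carbon remains one.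

How high does the barrier of this step stand?

Energies are electronic, at B3LYP-D3(BJ)/def2-SVP; the barrier is counted from the minimum at the reactant end of the path; each number in a solvent rests on single points at the gas-phase geometries and is set against the gas phase; 0.5 kcal/mol or less counts as about the same. The calculation gives this step a barrier of 10.0 kcal/mol in the gas phase.

In the conductor-like model acetonitrile leaves the barrier unchanged to the tenth of a kcal/mol and toluene raises it by 0.1 kcal/mol: both count as about the same as in the gas phase. In SMD acetonitrile raises the barrier by 0.4 kcal/mol and toluene raises it by 0.3 kcal/mol: both count as about the same as in the gas phase. The conductor-like model and SMD lie within 0.5 kcal/mol of each other in the barrier, for each solvent.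

The charges are IAO charges. The labelled atoms are the bridgeheads C1 and C9 and the nitrogens N2, N7, N3 and N4 of the two nitrogen bridges, and at them C1-N3 and N4-C9 break, C1-N7 and C9-N2 rise to double bonds, N3-N4 rises to a triple bond and N2-N7 drops to a single bond. At the transition state the labelled atoms bear about as much charge, signs aside, as at the reactant end of the path. In every 100 steps computed alike whose labelled atoms bear about as much charge, signs aside, at the transition state, acetonitrile in the conductor-like model lowers the barrier in 48, raises it in 17 and leaves it about the same in 35: this step belongs to the 35 with about the same barrier; in SMD acetonitrile leaves this step's barrier about the same.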